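Let us begin with the groups on the reacting atoms in `CCC[N+:6]([B-:1](F)(F)[CH2:2][CH:4]=[CH2:9])=[CH2:8]>>CCC[N:6]([B:1](F)F)[CH2:8][CH2:9][CH:4]=[CH2:2]`. On the left, B1 carries two fluorines and an allyl chain attached through C2, and it is bonded to N6. N6 carries a propyl group and a double bond to the methylene carbon C8. The other end of the allyl chain is the methylene carbon C9, joined by a double bond to C4. Boron has a formal minus charge and nitrogen a formal plus charge; on the right, both charges are gone.

The step drawn here, read from left to right, is a transfer of the allyl group from boron to the imine carbon within the adduct of an allylborane with an imine, over a ring of six, giving an aminoborane.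

Reading the two sides against each other, C9-C8 forms and C2-B1 breaks. C4-C2 rises to a double bond, C9-C4 drops to a single bond, and N6-C8 drops to a single bond.

We take the saddle point and the minima on both sides as optimised at B3LYP-D3(BJ)/def2-SVP. At that saddle point the reacting atoms form a ring of six atoms in a boat shape. How high is the barrier on these structures, how much energy separates the two ends, and how far do those numbers differ when other levels are applied as single points?

Unless the sentence names something else, read every energy as electronic energy at B3LYP-D3(BJ)/def2-SVP in the gas phase and every barrier as measured from the reactant at its lowest located minimum. The optimisation level itself comes to an 11.2 kcal/mol barrier at B3LYP-D3(BJ)/def2-SVP in the gas phase, in electronic energy, above the reactant at its lowest located minimum. For the step as a whole, it gives a reaction energy of -24.9 kcal/mol at B3LYP-D3(BJ)/def2-SVP in the gas phase, in electronic energy, between the reactant and the product, each at its lowest located minimum.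

Now the single points, one functional after another and one basis set after another. The opening entry on the board is a 12.9 kcal/mol barrier at B3LYP/def2-SVP//B3LYP-D3(BJ)/def2-SVP in the gas phase, in electronic energy, above the reactant at its lowest located minimum. Beneath it we write a reaction energy of -25.9 kcal/mol at B3LYP/def2-SVP//B3LYP-D3(BJ)/def2-SVP in the gas phase, in electronic energy, between the reactant and the product, each at its lowest located minimum. With B3LYP-D3(BJ)/def2-SVP as the reference, B3LYP/def2-SVP//B3LYP-D3(BJ)/def2-SVP gives a barrier, counted from the reactant at its lowest located minimum, that is 1.7 kcal/mol higher, in electronic energy in the gas phase.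

The next functional brings a 9.9 kcal/mol barrier at PBE0-D3(BJ)/def2-SVP//B3LYP-D3(BJ)/def2-SVP in the gas phase, in electronic energy, above the reactant at its lowest located minimum. Its entry for the whole step is a reaction energy of -26.6 kcal/mol at PBE0-D3(BJ)/def2-SVP//B3LYP-D3(BJ)/def2-SVP in the gas phase, in electronic energy, between the reactant and the product, each at its lowest located minimum. With B3LYP-D3(BJ)/def2-SVP as the reference, PBE0-D3(BJ)/def2-SVP//B3LYP-D3(BJ)/def2-SVP gives a barrier, counted from the reactant at its lowest located minimum, that is 1.3 kcal/mol lower, in electronic energy in the gas phase.

Changing the basis set there, we write down a 10.4 kcal/mol barrier at PBE0-D3(BJ)/def2-TZVP//B3LYP-D3(BJ)/def2-SVP in the gas phase, in electronic energy, above the reactant at its lowest located minimum. The step as a whole comes to a reaction energy of -26.7 kcal/mol at PBE0-D3(BJ)/def2-TZVP//B3LYP-D3(BJ)/def2-SVP in the gas phase, in electronic energy, between the reactant and the product, each at its lowest located minimum. With B3LYP-D3(BJ)/def2-SVP as the reference, PBE0-D3(BJ)/def2-TZVP//B3LYP-D3(BJ)/def2-SVP moves the barrier, counted from the reactant at its lowest located minimum, by no more than 0.8 kcal/mol, in electronic energy in the gas phase: the two values count as about the same.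

The last functional on our board starts with a 13.0 kcal/mol barrier at M06-2X/6-31G(d)//B3LYP-D3(BJ)/def2-SVP in the gas phase, in electronic energy, above the reactant at its lowest located minimum. Alongside stands a reaction energy of -26.5 kcal/mol at M06-2X/6-31G(d)//B3LYP-D3(BJ)/def2-SVP in the gas phase, in electronic energy, between the reactant and the product, each at its lowest located minimum. With B3LYP-D3(BJ)/def2-SVP as the reference, M06-2X/6-31G(d)//B3LYP-D3(BJ)/def2-SVP gives a barrier, counted from the reactant at its lowest located minimum, that is 1.8 kcal/mol higher, in electronic energy in the gas phase.

Its remaining basis set yields a 14.7 kcal/mol barrier at M06-2X/6-311+G(d,p)//B3LYP-D3(BJ)/def2-SVP in the gas phase, in electronic energy, above the reactant at its lowest located minimum. For the whole step, we note a reaction energy of -24.6 kcal/mol at M06-2X/6-311+G(d,p)//B3LYP-D3(BJ)/def2-SVP in the gas phase, in electronic energy, between the reactant and the product, each at its lowest located minimum. With B3LYP-D3(BJ)/def2-SVP as the reference, M06-2X/6-311+G(d,p)//B3LYP-D3(BJ)/def2-SVP gives a barrier, counted from the reactant at its lowest located minimum, that is 3.5 kcal/mol higher, in electronic energy in the gas phase.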